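The step is drawn as `CC(=O)OC[C:6]#[N+:3][N-:4][C:7](c1ccccc1)=[O:5]>>CC(=O)OC[c:6]1[n:3][n:4][c:7](-c2ccccc2)[o:5]1`. On the left, C6 is triply bonded to N3 and carries a methylene group, which in turn bears an acetate ester. N3 has a formal positive charge and is joined to N4, which has a formal negative charge. N4 is bonded to C7, and C7 carries a phenyl group and the carbonyl oxygen O5. As drawn, from left to right, this step is a ring closure of an N-acyl nitrile imine to a 1,3,4-oxadiazole. The one new bond drawn is C6-O5. The product holds a five-membered ring of two carbons, two nitrogens and one oxygen, with the ester-bearing methylene group and the phenyl group as its two substituents.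

How high is the saddle point between these two structures? And what becomes of that height when the kind of energy changes, or the level of theory, on one and the same set of geometries?

Unless something else is named, an energy here is an electronic energy at ωB97M-V/def2-TZVP on geometries from B3LYP-D3(BJ)/def2-SVP in the gas phase, and a barrier is counted from the reactant at its lowest located minimum. The bare electronic energy is the starting point. For the closure of C6-O5, the calculation gives a barrier of 4.7 kcal/mol in electronic energy above the reactant at its lowest located minimum at ωB97M-V/def2-TZVP//B3LYP-D3(BJ)/def2-SVP in the gas phase.

Zero-point energy is the next term, and with it the saddle point has a barrier of 4.2 kcal/mol in electronic energy with zero-point energy above the reactant at its lowest located minimum at ωB97M-V/def2-TZVP//B3LYP-D3(BJ)/def2-SVP in the gas phase. Going from electronic energy to electronic energy with zero-point energy at B3LYP-D3(BJ)/def2-SVP in the gas phase moves the barrier, counted from the reactant at its lowest located minimum, by 0.5 kcal/mol, which counts as about the same. The enthalpy of activation is the difference in enthalpy between the saddle point and the reactant at constant pressure. For this step the calculation has a barrier of 3.6 kcal/mol in enthalpy above the reactant at its lowest located minimum at ωB97M-V/def2-TZVP//B3LYP-D3(BJ)/def2-SVP in the gas phase. Going from electronic energy to enthalpy at B3LYP-D3(BJ)/def2-SVP in the gas phase lowers the barrier, counted from the reactant at its lowest located minimum, by 1.1 kcal/mol.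

Free energy comes next, with the vibrations treated as harmonic, and the saddle point then has a barrier of 5.5 kcal/mol in free energy (harmonic, 1 atm) above the reactant at its lowest located minimum at ωB97M-V/def2-TZVP//B3LYP-D3(BJ)/def2-SVP in the gas phase. Going from electronic energy to free energy (harmonic, 1 atm) at B3LYP-D3(BJ)/def2-SVP in the gas phase moves the barrier, counted from the reactant at its lowest located minimum, by 0.8 kcal/mol, which counts as about the same. The low modes can be handled in another way, and that treatment yields a barrier of 4.9 kcal/mol in free energy (low modes after Grimme, 1 atm) above the reactant at its lowest located minimum at ωB97M-V/def2-TZVP//B3LYP-D3(BJ)/def2-SVP in the gas phase. Going from electronic energy to free energy (low modes after Grimme, 1 atm) at B3LYP-D3(BJ)/def2-SVP in the gas phase moves the barrier, counted from the reactant at its lowest located minimum, by 0.2 kcal/mol, which counts as about the same. The standard state remains as the last choice. The harmonic treatment then has a barrier of 5.5 kcal/mol in free energy (harmonic, 1 M) above the reactant at its lowest located minimum at ωB97M-V/def2-TZVP//B3LYP-D3(BJ)/def2-SVP in the gas phase, and the low-mode treatment has a barrier of 4.9 kcal/mol in free energy (low modes after Grimme, 1 M) above the reactant at its lowest located minimum at ωB97M-V/def2-TZVP//B3LYP-D3(BJ)/def2-SVP in the gas phase.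

Now the geometries stay as they are and the method is what varies. Keeping the structures of the saddle point and of the minima on both sides as B3LYP-D3(BJ)/def2-SVP gave them, the barrier in electronic energy above the reactant at its lowest located minimum in the gas phase is 6.6 kcal/mol at B3LYP-D3(BJ)/def2-SVP, 7.7 kcal/mol at M06-2X/6-311+G(d,p), 6.9 kcal/mol at PBE0-D3(BJ)/def2-SVP, 6.3 kcal/mol at ωB97X-D/def2-TZVP and 4.7 kcal/mol at ωB97M-V/def2-TZVP. Three shifts set these values against the level of the geometries. Going from B3LYP-D3(BJ)/def2-SVP to M06-2X/6-311+G(d,p)//B3LYP-D3(BJ)/def2-SVP, in electronic energy in the gas phase, raises the barrier, counted from the reactant at its lowest located minimum, by 1.1 kcal/mol. Going from B3LYP-D3(BJ)/def2-SVP to PBE0-D3(BJ)/def2-SVP//B3LYP-D3(BJ)/def2-SVP, in electronic energy in the gas phase, moves the barrier, counted from the reactant at its lowest located minimum, by 0.3 kcal/mol, which counts as about the same. Going from B3LYP-D3(BJ)/def2-SVP to ωB97X-D/def2-TZVP//B3LYP-D3(BJ)/def2-SVP, in electronic energy in the gas phase, moves the barrier, counted from the reactant at its lowest located minimum, by 0.3 kcal/mol, which counts as about the same.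

The path leads on to the ring of the product.

The step has a -32.7 kcal/mol reaction energy in electronic energy between the minima at the two ends of the path at B3LYP-D3(BJ)/def2-SVP in the gas phase.

The step ends with a -41.7 kcal/mol reaction energy in electronic energy between the minima at the two ends of the path at ωB97M-V/def2-TZVP//B3LYP-D3(BJ)/def2-SVP in the gas phase.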